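Notes to self on `[H]/N=[C:5]([C:2](N)=O)/[C:7](C)=[CH:9]\C>>C[CH:9]([C:2](N)=O)[C:7](C)=[C:5]=N`. The forecaster thought of a shift of the carboxamide carbon C2 along a three-carbon frame. That much can be read off the drawing. In `[H]/N=[C:5]([C:2](N)=O)/[C:7](C)=[CH:9]\C` C2 sits on the imine carbon C5, C5 is joined to C7, and C7 carries the double bond to C9. In `C[CH:9]([C:2](N)=O)[C:7](C)=[C:5]=N` C2 is attached to C9. On the way C2-C5 breaks and C2-C9 forms. C5-C7 rises to a double bond and C7-C9 drops to a single bond. The reacting atoms C2, C5, C7 and C9 make a ring of four atoms at the saddle point.

The forecaster reasoned that a shift of a carbon of this kind is intrinsically costly. It reasoned that the migrating carbon must carry two partial bonds at once over long distances. The carbonyl pi system of the amide was thought to reach the end lobes of the three-carbon fragment, and the forecaster expected this bridging to make the shift cheaper than that of a plain alkyl group. The forecaster argued that the amide gives up its conjugation with the imine, and it reasoned that the cumulated product should lie above the conjugated reactant. From this the forecaster expected the saddle point to look like the product and called it late. The departing bond should then be well stretched, and the forecaster pictured the new bond as partly made and somewhat shorter than the departing one.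

Now the optimised geometry, starting with the new bond. The saddle point has C2-C9 measuring 2.14 Å at the transition state, against C2-C9 measuring 1.54 Å at the product end of the path. The blind forecast of 2.12 Å for C2-C9 at the transition state was 0.02 Å too short, which counts as a hit. The bond that lets go starts with C2-C5 measuring 1.54 Å at the reactant end of the path, and at the top of the path the structure shows C2-C5 measuring 1.96 Å at the transition state. On this distance, the forecast of 2.20 Å for C2-C5 was 0.24 Å too long.

For the energy a convention is needed: the level is ωB97M-V/def2-TZVP//B3LYP-D3(BJ)/def2-SVP in the gas phase and the energies are given in electronic energy, unless something else is named; a barrier is counted from the minimum at the reactant end of the path. Across the methods, on the geometries optimised at B3LYP-D3(BJ)/def2-SVP, the saddle point's and those of the minima on both sides, the barrier in electronic energy above the minimum at the reactant end of the path in the gas phase comes to 82.1 kcal/mol at B3LYP-D3(BJ)/def2-SVP, 86.9 kcal/mol at M06-2X/def2-TZVP and 87.0 kcal/mol at ωB97M-V/def2-TZVP. The blind forecast of 45.0 kcal/mol for the barrier in electronic energy above the minimum at the reactant end of the path at ωB97M-V/def2-TZVP//B3LYP-D3(BJ)/def2-SVP in the gas phase was 42.0 kcal/mol too low. The two ends of the path are separated by a reaction energy of 8.4 kcal/mol in electronic energy between the minima at the two ends of the path at ωB97M-V/def2-TZVP//B3LYP-D3(BJ)/def2-SVP in the gas phase, and the path has a single stage.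

What remains is where along the path the saddle point lies. A word on definitions: charges are IAO charges and bond orders are Wiberg bond orders in the IAO basis, at B3LYP-D3(BJ)/def2-SVP. For the new bond, C2-C9 has covered 38% of the way to its product bond order at the transition state. For the old one, C2-C5 has covered 51% of the way to its product bond order. Over both, the two forming and breaking bonds have made 45% of their change in bond order on average. The frame itself has a C5-C7 bond order of 1.46 and a C7-C9 bond order of 1.27. As to the position, the blind forecast that the transition state would be late does not hold: the transition state is central.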